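Which bonds have to be made and which broken in `[H]/[N:6]=[CH:4]/O.C=[C:2]=[CH:7][CH2:3]N>>C=[C:2](/[CH:7]=[CH:3]\N)[CH:4](O)[NH2:6]`? C4-C2 forms, N6-H3 forms, and C3-H3 breaks. The drawn structures also show three changes of order: C2-C7 drops to a single bond, C7-C3 rises to a double bond, and C4-N6 drops to a single bond. Where does each atom start? C4 carries the hydroxyl group and is doubly bonded to N6. C2 is the central carbon of the two adjacent double bonds. C3 carries the amino group and H3. H3 has to pass from C3 to N6, and C4 has to bond to C2. At the saddle point the reacting atoms form a ring of six atoms: H3, C3, C7, C2, C4 and N6.

That saddle point and the minima on both sides were optimised at B3LYP-D3(BJ)/def2-SVP; M06-2X/def2-TZVP and ωB97M-V/def2-TZVP are single points on those geometries. A sceptic wants two things before trusting any height: how far does the number differ from one level to the next, and how high is the barrier at each? One convention comes before any energy: unless something else is named, an energy here is an electronic energy at B3LYP-D3(BJ)/def2-SVP in the gas phase, and a barrier is counted from the separated molecules.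

Start with the shifts. On the computed energies, going from B3LYP-D3(BJ)/def2-SVP to M06-2X/def2-TZVP//B3LYP-D3(BJ)/def2-SVP, in electronic energy in the gas phase, raises the barrier, counted from the separated molecules, by 12.0 kcal/mol. And the second single point? Here the calculation has it that going from B3LYP-D3(BJ)/def2-SVP to ωB97M-V/def2-TZVP//B3LYP-D3(BJ)/def2-SVP, in electronic energy in the gas phase, raises the barrier, counted from the separated molecules, by 13.1 kcal/mol.

A shift is a difference between two barriers. What still has to be known is each barrier itself: how high does it stand at each of the three levels? In the calculation, with the saddle point and the minima on both sides kept as optimised at B3LYP-D3(BJ)/def2-SVP, the barrier in electronic energy above the separated molecules in the gas phase comes to 24.4 kcal/mol at B3LYP-D3(BJ)/def2-SVP, 36.4 kcal/mol at M06-2X/def2-TZVP and 37.5 kcal/mol at ωB97M-V/def2-TZVP.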